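What, exactly, is on the page? `C[C:2]#[N+:6][C-:3](C1CCC1)[CH:8]=[C:9](C)[CH3:5]>>C/[CH:2]=[N:6]/[C:3](C1CCC1)=[CH:8]\[C:9](C)=[CH2:5]` On the left, C2 carries a methyl group and is triply bonded to N6, which bears a formal positive charge. N6 is joined to C3, which bears a formal negative charge. C3 also carries a cyclobutyl group and the vinyl carbon C8. C8 is double-bonded to C9, and C9 carries two methyl groups, one of which is C5, the carbon that holds H5.

The step drawn here, read from left to right, is a [1,6] shift of hydrogen from a methyl group, cis to the dipole on the far carbon of the vinyl group, to the nitrile carbon of a C-vinyl nitrile ylide, giving a 2-azatriene.

The drawing fixes the bookkeeping and little else: H5-C2 forms and H5-C5 breaks. C5-C9 rises to a double bond, as does C8-C3, C9-C8 drops to a single bond, and C2-N6 drops from a triple to a double bond. What has to be known next? How long are the two bonds to H5 at the saddle point, and what are the reference lengths at the two ends?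

The saddle point has a single imaginary frequency of 1115i cm-1, and its two bonds to H5 measure 1.43 Å for H5-C2 and 1.31 Å for H5-C5 at the transition state. For comparison, the bond to be broken starts at an H5-C5 distance of 1.11 Å at the reactant end of the path, and the new bond ends at an H5-C2 distance of 1.11 Å at the product end of the path.

Lengths of two different stretches need a common measure, and here by bond order is meant the Wiberg bond order in the IAO basis, by charge the IAO charge, at B3LYP-D3(BJ)/def2-SVP. How far has each bond come on that measure? H5-C2 stands at 43% of its change in bond order at the transition state, and H5-C5 stands at 44% of its change in bond order. H5-C5 and H5-C2 are about equally far along at the transition state.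

What has the carbon chain done by then? It shows a C5-C9 bond order of 1.25 at the transition state, a C8-C3 bond order of 1.28 and a C9-C8 bond order of 1.52.

What charge does the travelling hydrogen carry? H5 has 0.13 e on H5 at the reactant end of the path and 0.13 e on H5 at the transition state.

Where does this structure lie between reactant and product? The saddle point is central, and the path runs in one stage.

Only now is it fair to ask about energy, and the terms come with the question. Unless something else is named, barriers are counted from the minimum at the reactant end of the path and given in electronic energy with zero-point energy, in the gas phase, at ωB97M-V/def2-TZVP//B3LYP-D3(BJ)/def2-SVP. How high is the climb? The calculation gives a barrier of 12.2 kcal/mol in electronic energy with zero-point energy above the minimum at the reactant end of the path at ωB97M-V/def2-TZVP//B3LYP-D3(BJ)/def2-SVP in the gas phase. And where does the step end? The path closes with a reaction energy that comes to -23.4 kcal/mol in electronic energy with zero-point energy between the minima at the two ends of the path at ωB97M-V/def2-TZVP//B3LYP-D3(BJ)/def2-SVP in the gas phase.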